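The forecaster thought at once of a ring closure in one go. It pictured a three-atom unit adding across a carbon-carbon double bond. Before going through its reasoning, the names need fixing: partner A is `[CH2-:2][N+:6]#[C:4]C`, which bears C2, C4 and N6, and partner B is `CO/[CH:3]=[CH:8]/[N+](=O)[O-]`, which bears C3 and C8. As drawn, the five-membered ring of the product `CO[C@H:3]1[C:4](C)=[N:6][CH2:2][C@@H:8]1[N+](=O)[O-]` needs two new carbon-carbon bonds: C4-C3 forms at one end and C2-C8 forms at the other. C4 carries a methyl group, C2 is the methylene end with the formal negative charge, C3 bears the methoxy group and C8 the nitro group.

The forecaster reasoned that the negative charge of partner A sits on C2, and it thought of C4 as the electrophilic end, probably mistakenly, since in a nitrile ylide of this kind that carbon is usually the nucleophilic end. In the forecaster's view the methoxy group pushes electron density across the double bond of partner B toward C8. It reasoned that the nitro group pulls, so that C3 would be the electrophilic carbon and C8 the richer one. From its premise about partner A, the forecaster argued that this pairing joins like with like at both ends, so that neither new bond would have a clean match of giver and taker. It therefore expected the two bonds to form to a similar extent. On the same premise, the forecaster judged the carbanion end to be the most reactive site, and it thought that the nitro group could spread out any charge gathering at C8. C2-C8 was thus expected to be somewhat the shorter of the two at the saddle point, with C4-C3 expected to trail where, in that picture, two electrophilic carbons meet. On the energy side, the forecaster reasoned that partner A reacts readily with alkenes of this kind, and it expected the supposedly poor pairing to add some cost. Counting from the complex, it guessed a small climb. The forecaster concluded that a small climb and a strong release of energy on ring closure should place the saddle point near the starting side, with long forming bonds.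

Now to the optimised saddle point, starting with the geometry. At the methyl-bearing end the structure has C4-C3 measuring 2.15 Å at the transition state. The forecast of 2.40 Å for C4-C3 is 0.25 Å longer than the calculated value. At the methylene end the calculation finds C2-C8 measuring 2.85 Å. For this second distance, the forecast of 2.22 Å for C2-C8 is 0.63 Å shorter than the calculated value. The guess that C2-C8 would be the shorter of the two bonds does not hold.

The energy comes next, and a word on conventions belongs here: what follows is electronic energy at ωB97M-V/def2-TZVP on geometries from B3LYP-D3(BJ)/def2-SVP in the gas phase wherever nothing else is named, with each barrier counted from the complex of the two partners. Getting from the complex to the saddle point costs a 6.8 kcal/mol barrier in electronic energy above the complex of the two partners at ωB97M-V/def2-TZVP//B3LYP-D3(BJ)/def2-SVP in the gas phase. The blind forecast of 8.0 kcal/mol for the barrier in electronic energy above the complex of the two partners at ωB97M-V/def2-TZVP//B3LYP-D3(BJ)/def2-SVP in the gas phase lies 1.2 kcal/mol over the calculated value and counts as a hit.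

What remains is how far the bonding has come at that point. For the bookkeeping, the charges are IAO charges and the bond orders are of Wiberg's kind, in the IAO basis, at B3LYP-D3(BJ)/def2-SVP. Bond by bond, C4-C3 stands at 34% of its change in bond order at the transition state, while C2-C8 stands at 12% of its change in bond order. The two bonds have thus formed less evenly than the forecaster expected. Over the pair, on average the two forming bonds stand at 23% of their change in bond order. As to where the saddle point lies along the path, the blind forecast that the transition state would be early holds: this is an early transition state.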